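Let us start with what the drawing shows. In `C/[N:5]=[N:2]/[C:9](C)(C)[C:7](=O)O` the carbon C9 bears two methyl groups, the carboxylic acid carbon C7 and the azo nitrogen N2. N2 is doubly bonded to N5, and N5 bears a methyl group. In the product `C/[N:5]=[N+:2](\[C:7](=O)O)[C-:9](C)C` the acid group stands on N2, which is drawn with a positive formal charge, while C9 keeps its two methyl groups and is drawn with a negative formal charge.

What has to happen, then? The acid group moves from one atom to its neighbour. The bond C9-C7 breaks and the bond C7-N2 forms, both in the same step. At the saddle point C7, C9 and N2 form a ring of three atoms. N5 lies outside that ring.

We have the saddle point and the minima on both sides of it, optimised at B3LYP-D3(BJ)/def2-SVP, and each of the other levels is a single point on those geometries. Two questions are open. How high is the barrier for moving the acid group across? And what does each level give for it?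

Before we write any energy on the board, the convention: what follows is electronic energy at B3LYP-D3(BJ)/def2-SVP in the gas phase wherever nothing else is named, with each barrier counted from the minimum at the reactant end of the path.

Now the climb from `C/N=N/C(C)(C)C(=O)O` to the saddle point: on the geometries optimised at B3LYP-D3(BJ)/def2-SVP, the saddle point's and those of the minima on both sides, the barrier in electronic energy above the minimum at the reactant end of the path in the gas phase comes to 48.2 kcal/mol at B3LYP-D3(BJ)/def2-SVP, 53.6 kcal/mol at M06-2X/def2-TZVP and 56.0 kcal/mol at ωB97M-V/def2-TZVP.

Next we ask what separates the two ends of the path. At the geometry's own level we find a reaction energy of 26.2 kcal/mol in electronic energy between the minima at the two ends of the path at B3LYP-D3(BJ)/def2-SVP in the gas phase. The second level on our board yields a reaction energy of 32.0 kcal/mol in electronic energy between the minima at the two ends of the path at M06-2X/def2-TZVP//B3LYP-D3(BJ)/def2-SVP in the gas phase. The third yields a reaction energy of 34.0 kcal/mol in electronic energy between the minima at the two ends of the path at ωB97M-V/def2-TZVP//B3LYP-D3(BJ)/def2-SVP in the gas phase.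

That leaves the shifts of the barrier against the geometry's own level, in the same order. For the second level, in electronic energy in the gas phase, the change from B3LYP-D3(BJ)/def2-SVP to M06-2X/def2-TZVP//B3LYP-D3(BJ)/def2-SVP raises the barrier, counted from the minimum at the reactant end of the path, by 5.5 kcal/mol. For the third level, in electronic energy in the gas phase, the change from B3LYP-D3(BJ)/def2-SVP to ωB97M-V/def2-TZVP//B3LYP-D3(BJ)/def2-SVP raises the barrier, counted from the minimum at the reactant end of the path, by 7.8 kcal/mol.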